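Student: What does it take for the carbonyl oxygen in this molecule to bond to the methylene carbon?

Tutor: What length does the new bond to oxygen have at the top of the climb, and how high is that top? Let us begin from the drawing: `CC[N+:8](=[CH2:7])[C-:9](C#N)[C:5](CC(=O)OC)=[O:4]>>CC[N:8]1[CH2:7][O:4][C:5](CC(=O)OC)=[C:9]1C#N`. As drawn, from left to right, this step is a ring closure of an acyl azomethine ylide to a 4-oxazoline.

Read the left side atom by atom. N8 bears the ethyl group and a formal plus charge, and it is double-bonded to the methylene carbon C7. Its other neighbour, C9, bears a formal minus charge and the cyano group. C9 is also joined to C5, the carbonyl carbon, whose double bond goes to O4 and whose side chain ends in the methyl ester. The right side holds a five-membered ring with no formal charges. One bond forms, C7-O4, and none breaks. N8-C7 drops to a single bond, C5-O4 drops to a single bond, and C9-C5 rises to a double bond.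

Several questions stand open. Do these changes run through in a single sweep or in separate stages? Where on the way does the saddle point lie? And what happens to the charges on the two atoms that meet?

Bond orders are Wiberg bond orders in the IAO basis and charges are IAO charges, at B3LYP-D3(BJ)/def2-SVP. The optimised structure has C7-O4 at 1.97 Å at the transition state, set against C7-O4 at 1.46 Å at the product end of the path. The saddle point carries a C7-O4 bond order of 0.41 at the transition state, and C7-O4 has covered 40% of the way to its product bond order. Beside it stand an N8-C7 bond order of 1.42, a C5-O4 bond order of 1.43 and a C9-C5 bond order of 1.37. The transition state is early, and along the path the bonds change in one stage.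

On the carbon end the path has -0.19 e on C7 at the reactant end of the path and then -0.01 e on C7 at the transition state. On the oxygen end it has -0.46 e on O4 at the reactant end of the path and then -0.43 e on O4 at the transition state.

How high is the climb? What follows is electronic energy at M06-2X/def2-TZVP on geometries from B3LYP-D3(BJ)/def2-SVP in the gas phase, with each barrier counted from the minimum at the reactant end of the path, wherever nothing else is named. The calculation gives a 10.2 kcal/mol barrier above the minimum at the reactant end of the path, in electronic energy at M06-2X/def2-TZVP//B3LYP-D3(BJ)/def2-SVP in the gas phase. And where does the step end? It ends at a -5.5 kcal/mol reaction energy between the minima at the two ends of the path, in electronic energy at M06-2X/def2-TZVP//B3LYP-D3(BJ)/def2-SVP in the gas phase.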